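Let us read the two molecules before anything else. The first is `C[C:4]#[N+:7][O-:9]`: a methyl group sits on C4, C4 is drawn with a triple bond to N7, N7 carries the formal positive charge, and O9 at the end of the chain carries the formal negative charge. The second is `O=C1C=CC(=O)[CH:5]=[C:2]1Cl`, a six-membered ring with two carbonyl groups and two ring double bonds. You are interested in the double bond that bears the chlorine. C2 holds the chlorine, C5 holds a hydrogen, and each of the two has a carbonyl carbon as its other ring neighbour.

Now look at the product, `C[C:4]1=[N:7][O:9][C@:2]2(Cl)C(=O)C=CC(=O)[C@H:5]12`. What has to happen? C4-C5 forms and O9-C2 forms, and these two new bonds close a second ring onto the old one. In the drawing C4-N7 drops to a double bond and C5-C2 drops to a single bond. The chlorine stays on C2, which now also holds O9; the hydrogen stays on C5, which now also holds C4. At the transition state the reacting atoms C4, N7, O9, C2 and C5 form a ring of five atoms.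

That leaves you with three questions. Where on the path does the transition state lie? How high is it? And do the two new bonds close side by side, or one after the other?

Two conventions, and then we walk. One is for the bonds: by bond order is meant the Wiberg bond order in the IAO basis. The other is for the energies: unless something else is named, an energy here is an electronic energy at B3LYP-D3(BJ)/def2-SVP in the gas phase, and a barrier is counted from the complex of the two partners.

Start on the way up and keep your eye on the two gaps, carbon to carbon and oxygen to carbon. In the calculation, 25% into the stretch of the path in which the bonds change, the electronic energy at B3LYP-D3(BJ)/def2-SVP in the gas phase stands at 13.7 kcal/mol above the complex of the two partners; C4-C5 is 2.20 Å long (bond order 0.24), O9-C2 is 2.38 Å long (0.15).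

Where is the top? The computed path says that the transition state comes at 33% of the stretch of the path in which the bonds change. How high is it? At that top the calculation finds a barrier in electronic energy above the complex of the two partners at B3LYP-D3(BJ)/def2-SVP in the gas phase that comes to 14.4 kcal/mol. Recomputing the energy on the same geometries yields a barrier in electronic energy above the complex of the two partners at ωB97M-V/def2-TZVP//B3LYP-D3(BJ)/def2-SVP in the gas phase that comes to 16.6 kcal/mol.

Now the sequence of the two bonds, which you can follow by asking where each one reaches its midpoint. For the carbon-carbon bond, C4-C5 is half changed at 40% of the stretch of the path in which the bonds change. For the oxygen-carbon bond, O9-C2 is half changed at 64% of that stretch. As a verdict on the whole course, along the path O9-C2 lags behind C4-C5.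

Finally go to the product end and look at the same two distances once again, now as ring bonds. There, 98% into the stretch of the path in which the bonds change, the electronic energy at B3LYP-D3(BJ)/def2-SVP in the gas phase stands at 20.5 kcal/mol below the complex of the two partners; C4-C5 is 1.53 Å long (bond order 0.94), O9-C2 is 1.53 Å long (0.86).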